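Notes to self on `O([O-:9])[NH+:3]=[CH2:7]>>O1[O:9][CH2:7][NH:3]1`. Start with what is drawn. In `O([O-:9])[NH+:3]=[CH2:7]` the carbon C7 is a terminal methylene group, double-bonded to N3. N3 carries one hydrogen and the formal positive charge, and its third neighbour is an unlabelled oxygen. That oxygen is bonded in turn to O9, which is terminal and carries the formal negative charge. The chain therefore runs C7, N3, oxygen, O9, with the two charged atoms separated by one atom, and the two chain ends are the methylene carbon and the anionic oxygen.

In the product `O1[O:9][CH2:7][NH:3]1` both formal charges are gone. The chain ends are joined, so the molecule is a four-membered ring made of one carbon, one nitrogen and two oxygens. Reading the changes off the drawings: C7-O9 forms, and C7-N3 drops to a single bond. The nitrogen-oxygen and oxygen-oxygen links are drawn single on both sides. No hydrogen changes its place.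

The saddle point and the two minima beside it were optimised at B3LYP-D3(BJ)/def2-SVP in the gas phase; every other level is a single point on those structures. Convention for everything below: unless something else is named, an energy here is an electronic energy at B3LYP-D3(BJ)/def2-SVP in the gas phase, and a barrier is counted from the minimum at the reactant end of the path.

Open questions. How high is the barrier for this ring closure? How does the number differ when a level other than the geometry's own evaluates the same structures? And what do these levels make of the energy between the open chain and the ring?

Shifts come next, one level at a time, starting with the level of the same name minus the dispersion term. For that one, in electronic energy in the gas phase, the change from B3LYP-D3(BJ)/def2-SVP to B3LYP/def2-SVP//B3LYP-D3(BJ)/def2-SVP moves the barrier, counted from the minimum at the reactant end of the path, by 0.1 kcal/mol, which counts as about the same. Next level on my list: in electronic energy in the gas phase, the change from B3LYP-D3(BJ)/def2-SVP to M06-2X/def2-TZVP//B3LYP-D3(BJ)/def2-SVP moves the barrier, counted from the minimum at the reactant end of the path, by 0.0 kcal/mol, which counts as about the same. For the remaining level, in electronic energy in the gas phase, the change from B3LYP-D3(BJ)/def2-SVP to ωB97M-V/def2-TZVP//B3LYP-D3(BJ)/def2-SVP lowers the barrier, counted from the minimum at the reactant end of the path, by 3.0 kcal/mol.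

Now the barriers themselves, in the same order of levels: with the saddle point and the minima on both sides kept as optimised at B3LYP-D3(BJ)/def2-SVP, the barrier in electronic energy above the minimum at the reactant end of the path in the gas phase comes to 27.6 kcal/mol at B3LYP-D3(BJ)/def2-SVP, 27.7 kcal/mol at B3LYP/def2-SVP, 27.6 kcal/mol at M06-2X/def2-TZVP and 24.7 kcal/mol at ωB97M-V/def2-TZVP.

Reaction energies get a paragraph of their own, open chain to ring. The geometry's own level gives a reaction energy of -8.8 kcal/mol in electronic energy between the minima at the two ends of the path at B3LYP-D3(BJ)/def2-SVP in the gas phase. The single point that comes next yields a reaction energy of -9.0 kcal/mol in electronic energy between the minima at the two ends of the path at B3LYP/def2-SVP//B3LYP-D3(BJ)/def2-SVP in the gas phase. Then comes a reaction energy of -16.1 kcal/mol in electronic energy between the minima at the two ends of the path at M06-2X/def2-TZVP//B3LYP-D3(BJ)/def2-SVP in the gas phase. The entry that closes these notes is a reaction energy of -16.8 kcal/mol in electronic energy between the minima at the two ends of the path at ωB97M-V/def2-TZVP//B3LYP-D3(BJ)/def2-SVP in the gas phase.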